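`N[C:8](=O)[NH:4][CH2:2][O:9]O`

C8-O9 has to be made, and N4-C8 and C2-O9 have to be broken, in the step we have on the board today: `N[C:8](=O)[NH:4][CH2:2][O:9]O>>[NH:4]=[CH2:2].N[C:8](=O)[O:9]O`. Let us read the drawing slowly. On the left stands one molecule. C8 is a carbonyl carbon that carries an amino group and N4. N4 is joined to the methylene carbon C2, and C2 carries O9, the inner oxygen of a hydroperoxy group. On the right stand two molecules, `[CH2:2]=[NH:4]` and `N[C:8](=O)[O:9]O`. O9 is now bonded to C8 and keeps the outer oxygen with its hydrogen. The amino group and the carbonyl oxygen stay on C8 in both drawings. N4 keeps its hydrogen and stays joined to C2, and C2-N4 rises to a double bond. So two bonds break and one forms in the same step. Four atoms take part in this exchange, C2, N4, C8 and O9, and at the transition state they form a ring of four atoms.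

That leaves us with things to ask. How high is the climb to that transition state? Where on the path does it lie? As we follow the path from the reactant end toward the product end, what do we see at C8-O9, N4-C8 and C2-O9? And do these bonds change together or one after the other?

We agree on one convention: energies are given in electronic energy at B3LYP-D3(BJ)/def2-SVP in the gas phase, unless something else is named, and a barrier is counted from the minimum at the reactant end of the path. Alongside it, bond orders are Wiberg bond orders in the IAO basis.

Now the position of the transition state. The transition state comes at 47% of the stretch of the path in which the bonds change, and judged by how far the bond changes have come, the transition state is central. We stop at that place and look at the two bonds to O9 and at N4-C8: 47% into the stretch of the path in which the bonds change, the electronic energy at B3LYP-D3(BJ)/def2-SVP in the gas phase stands at 65.8 kcal/mol above the minimum at the reactant end of the path; C8-O9 is 1.85 Å long (bond order 0.43), N4-C8 is 1.54 Å long (0.78), C2-O9 is 2.27 Å long (0.23).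

Now the height of this saddle point. The climb comes out as a 65.8 kcal/mol barrier in electronic energy above the minimum at the reactant end of the path at B3LYP-D3(BJ)/def2-SVP in the gas phase. Beside it we write a 69.8 kcal/mol barrier in electronic energy above the minimum at the reactant end of the path at ωB97M-V/def2-TZVP//B3LYP-D3(BJ)/def2-SVP in the gas phase.

We read the same three bonds again, with an eye on N4-C8: 74% into the stretch of the path in which the bonds change, the electronic energy at B3LYP-D3(BJ)/def2-SVP in the gas phase stands at 51.1 kcal/mol above the minimum at the reactant end of the path; C8-O9 is 1.46 Å long (bond order 0.84), N4-C8 is 1.75 Å long (0.49), C2-O9 is 2.62 Å long (0.01).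

The point at 74% of that stretch is not the path's end: its energy stands 37.0 kcal/mol above the minimum at the product end of the path. The step carries a reaction energy in electronic energy between the minima at the two ends of the path at B3LYP-D3(BJ)/def2-SVP in the gas phase that comes to 14.1 kcal/mol.

Do the three bonds change together or one after the other? Along the path the bonds change in one stage. Where does each bond reach the midpoint of its change? C2-O9 reaches half of its change at 32% of the stretch of the path in which the bonds change, C8-O9 reaches half of its change at 51% of that stretch, and N4-C8 reaches half of its change at 70% of that stretch. And how do the two bonds to O9 stand in sequence against N4-C8? Along the path C2-O9 changes before N4-C8, and along the path N4-C8 lags behind C8-O9.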